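`N#CC[N:5]=[N+:7]=[N-:3].CC(C)(C)[CH:9]=[CH2:4]`

Let us begin with what is drawn on the board. On the left stands the azide `N#CC[N:5]=[N+:7]=[N-:3]`, with a cyanomethyl group on N5 and a terminal N3. It meets an alkene with two different ends: C4 is a methylene end, and C9 carries the group we vary. In one member that group is tert-butyl, `[CH2:4]=[CH:9]C(C)(C)C`; in the other it is dimethoxymethyl, `[CH2:4]=[CH:9]C(OC)OC`. Both groups are joined to C9 through a carbon atom. The tert-butyl group has three methyl groups on that carbon, and the dimethoxymethyl group has two methoxy groups and a hydrogen there. The azide is identical in the two reactions.

Now the bonds. N5-C9 forms and N3-C4 forms. C9-C4 drops to a single bond, and N5-N7 drops to a single bond. The products are `CC(C)(C)[C@@H:9]1[CH2:4][N:3]=[N:7][N:5]1CC#N` and `COC(OC)[C@@H:9]1[CH2:4][N:3]=[N:7][N:5]1CC#N`, each with a ring of five atoms. The group we vary sits directly on an atom that gains a bond, and in each product it stands right beside the nitrogen that carries the cyanomethyl group. The other new bond, N3-C4, forms at the carbon next to C9.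

What does this one swap do to the barrier? What happens at each of the two new bonds at the transition state? How evenly do they form, and where does each reaction end?

For the energies on this board, the level is ωB97M-V/def2-TZVP//B3LYP-D3(BJ)/def2-SVP in the gas phase and the energies are given in electronic energy, unless something else is named; a barrier is counted from the separated molecules. In the calculation, from the tert-butyl member to the dimethoxymethyl member the barrier in electronic energy above the separated molecules at ωB97M-V/def2-TZVP//B3LYP-D3(BJ)/def2-SVP in the gas phase goes down by 4.3 kcal/mol, from 17.9 kcal/mol to 13.6 kcal/mol.

Now to each saddle point and the bond changes there. For those we agree on a scale: bond orders are Wiberg bond orders in the IAO basis, at B3LYP-D3(BJ)/def2-SVP. Where does each saddle point lie along its path? The transition state is early in both members.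

The varied group stands on C9, and the bond at C9 is the one to ask about next. How far has N5-C9 come in each member, and how far have the two new bonds come on average? The two members are about the same in the mean share of their change in bond order that the two forming bonds have made and the share of its change in bond order that N5-C9 has made, all at the transition state.

That leaves the carbon next door. How far has N3-C4 come in each member? The share of its change in bond order that N3-C4 has made at the transition state of the dimethoxymethyl member, 35%, is smaller than that at the transition state of the tert-butyl member, 41%.

Now we set the two new bonds against each other. How evenly do they change at each transition state? The synchronicity at the transition state of the tert-butyl member, 0.83, is smaller than that at the transition state of the dimethoxymethyl member, 0.93.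

From the saddle points we go on to the ring in each product. Where does each step end? The reaction energy in electronic energy between the separate, relaxed molecules of the two sides at ωB97M-V/def2-TZVP//B3LYP-D3(BJ)/def2-SVP in the gas phase for the dimethoxymethyl member, -37.5 kcal/mol, is lower than that for the tert-butyl member, -34.6 kcal/mol.

Finally we write a second pair of barriers on the board: the barrier in electronic energy above the separated molecules at B3LYP-D3(BJ)/def2-SVP in the gas phase for the dimethoxymethyl member, 6.1 kcal/mol, is lower than that for the tert-butyl member, 11.1 kcal/mol.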